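In `C[N@H+:8](CC#N)[BH3-:5]`, N8 carries a methyl group, a cyanomethyl group, the hydrogen H8 and the boron atom B5. B5 in turn carries three hydrogens, H5 among them, and the drawing places a formal positive charge on N8 and a formal negative charge on B5. In `C1CC[C:7](=[O:6])C1`, the carbonyl carbon C7 stands in a five-membered ring, flanked by two methylene groups of that ring, and is double-bonded to O6. The step as drawn is `C[N@H+:8](CC#N)[BH3-:5].C1CC[C:7](=[O:6])C1>>C[N:8](CC#N)[BH2:5].C1CC[CH:7]([OH:6])C1`. As drawn, from left to right, this step is a transfer of two hydrogens from an amine borane to a carbonyl group.

Reading the two sides against each other, H5 ends on C7 and H8 ends on O6. The bonds B5-H5 and H8-N8 break, H5-C7 and H8-O6 form, and C7-O6 drops to a single bond. The five-membered ring stays intact. In the boron product, N8 keeps both its carbon groups and its bond to B5, B5 keeps two hydrogens, and the formal charges are gone.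

The saddle point and the minima on both sides were optimised at B3LYP-D3(BJ)/def2-SVP; every other level here is a single point on those geometries. How high is the barrier at each level, what reaction energy comes with it, and how far does each barrier differ from the value at the level of the geometry? The level is B3LYP-D3(BJ)/def2-SVP in the gas phase, the energies are given in electronic energy and a barrier is counted from the separated molecules, unless something else is named. The calculation arrives at a 4.7 kcal/mol barrier at B3LYP-D3(BJ)/def2-SVP in the gas phase, in electronic energy, above the separated molecules. Beside it stands a reaction energy of -14.2 kcal/mol at B3LYP-D3(BJ)/def2-SVP in the gas phase, in electronic energy, between the separate, relaxed molecules of the two sides.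

The next level keeps the basis set and the functional of the geometry and leaves out the dispersion term. Its single point yields an 11.1 kcal/mol barrier at B3LYP/def2-SVP//B3LYP-D3(BJ)/def2-SVP in the gas phase, in electronic energy, above the separated molecules, along with a reaction energy of -15.1 kcal/mol at B3LYP/def2-SVP//B3LYP-D3(BJ)/def2-SVP in the gas phase, in electronic energy, between the separate, relaxed molecules of the two sides. At B3LYP-D3(BJ)/def2-SVP, in electronic energy, the D3(BJ) dispersion term lowers the barrier, counted from the separated molecules, by 6.4 kcal/mol.

The following level also leaves out the dispersion term and exchanges the basis set. Here the result is a 14.6 kcal/mol barrier at B3LYP/6-31G(d)//B3LYP-D3(BJ)/def2-SVP in the gas phase, in electronic energy, above the separated molecules, along with a reaction energy of -12.5 kcal/mol at B3LYP/6-31G(d)//B3LYP-D3(BJ)/def2-SVP in the gas phase, in electronic energy, between the separate, relaxed molecules of the two sides. In electronic energy in the gas phase, the change from B3LYP-D3(BJ)/def2-SVP to B3LYP/6-31G(d)//B3LYP-D3(BJ)/def2-SVP raises the barrier, counted from the separated molecules, by 9.9 kcal/mol.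

The dispersion term is back in the next level, which has a basis set of its own. That single point delivers a 9.0 kcal/mol barrier at B3LYP-D3(BJ)/def2-TZVP//B3LYP-D3(BJ)/def2-SVP in the gas phase, in electronic energy, above the separated molecules, along with a reaction energy of -13.6 kcal/mol at B3LYP-D3(BJ)/def2-TZVP//B3LYP-D3(BJ)/def2-SVP in the gas phase, in electronic energy, between the separate, relaxed molecules of the two sides. In electronic energy in the gas phase, the change from B3LYP-D3(BJ)/def2-SVP to B3LYP-D3(BJ)/def2-TZVP//B3LYP-D3(BJ)/def2-SVP raises the barrier, counted from the separated molecules, by 4.3 kcal/mol.

The final level exchanges the functional and keeps the basis set of the geometry. Its single point yields a 2.0 kcal/mol barrier at PBE0-D3(BJ)/def2-SVP//B3LYP-D3(BJ)/def2-SVP in the gas phase, in electronic energy, above the separated molecules, along with a reaction energy of -14.6 kcal/mol at PBE0-D3(BJ)/def2-SVP//B3LYP-D3(BJ)/def2-SVP in the gas phase, in electronic energy, between the separate, relaxed molecules of the two sides. In electronic energy in the gas phase, the change from B3LYP-D3(BJ)/def2-SVP to PBE0-D3(BJ)/def2-SVP//B3LYP-D3(BJ)/def2-SVP lowers the barrier, counted from the separated molecules, by 2.7 kcal/mol.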